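`N/[C:4](O)=[C:1](/O)[C:2]([CH:5]=O)=[CH2:8]`

Bonds first. C4-C5 forms. C2-C5 breaks. That is the whole skeleton change: the formyl carbon C5 leaves C2 and lands on C4.

I start from `N/[C:4](O)=[C:1](/O)[C:2]([CH:5]=O)=[CH2:8]`. C2 carries the formyl group and the methylene end C8. C1 sits next to it and bears a hydroxyl group. C4 bears an amino group and a hydroxyl group, and is drawn double-bonded to C1.

Now I move C5 across. C4 takes a fourth substituent, so C1-C4 drops to a single bond. C2 has given up a substituent, so C1-C2 rises to a double bond. C8 stays doubly bonded to C2 in the drawing. That leaves C2 with two double bonds, one on each side. The product is `N[C@@:4](O)([CH:5]=O)[C:1](O)=[C:2]=[CH2:8]`, an allene with a new stereocentre at C4.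

What does the saddle point look like? C5 has to be held between C2 and C4 while C1 bridges them. Four labelled atoms, C1, C2, C4 and C5, form a ring at the saddle point. C8 lies outside that ring.

How high is the barrier for such a shift? And how does the number depend on the level that evaluates it? I fix the convention now: the level is B3LYP-D3(BJ)/def2-SVP in the gas phase and the energies are given in electronic energy, unless something else is named; a barrier is counted from the minimum at the reactant end of the path.

The saddle point and the minima on both sides were optimised at one level, and every other level is a single point on those geometries. For the whole set of levels, the barrier in electronic energy above the minimum at the reactant end of the path in the gas phase, always with the saddle point and the minima on both sides as optimised at B3LYP-D3(BJ)/def2-SVP, comes to 70.9 kcal/mol at B3LYP-D3(BJ)/def2-SVP, 70.9 kcal/mol at B3LYP/def2-SVP, 67.2 kcal/mol at M06-2X/def2-TZVP and 65.5 kcal/mol at ωB97M-V/def2-TZVP.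

I take the dispersion term by itself: at B3LYP-D3(BJ)/def2-SVP, in electronic energy, the D3(BJ) dispersion term moves the barrier, counted from the minimum at the reactant end of the path, by 0.0 kcal/mol, which counts as about the same.

What about the energy of the allene relative to the starting minimum? At the geometry's own level I find a reaction energy in electronic energy between the minima at the two ends of the path at B3LYP-D3(BJ)/def2-SVP in the gas phase that comes to 30.0 kcal/mol.

Next level. For the barrier, set against B3LYP-D3(BJ)/def2-SVP, M06-2X/def2-TZVP//B3LYP-D3(BJ)/def2-SVP lowers the barrier, counted from the minimum at the reactant end of the path, by 3.7 kcal/mol, both in electronic energy in the gas phase. The same single points give a reaction energy in electronic energy between the minima at the two ends of the path at M06-2X/def2-TZVP//B3LYP-D3(BJ)/def2-SVP in the gas phase that comes to 24.6 kcal/mol.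

One level remains. Its single points give a reaction energy in electronic energy between the minima at the two ends of the path at ωB97M-V/def2-TZVP//B3LYP-D3(BJ)/def2-SVP in the gas phase that comes to 23.5 kcal/mol. As for the barrier, set against B3LYP-D3(BJ)/def2-SVP, ωB97M-V/def2-TZVP//B3LYP-D3(BJ)/def2-SVP lowers the barrier, counted from the minimum at the reactant end of the path, by 5.4 kcal/mol, both in electronic energy in the gas phase.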